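Which bonds change in the step `Cc1ccc(C(C)(C)[CH:3]=[O+:9][BH3-:7])cc1>>Cc1ccc(C(C)(C)[CH2:3][O:9][BH2:7])cc1`, and between which named atoms? On the reactant side, C3 carries one hydrogen, a double bond to O9, and a carbon that bears two methyl groups and a benzene ring; that ring has a further methyl group at the position opposite its point of attachment. O9 stands between C3 and B7 and is drawn with a positive formal charge, while B7 bears three hydrogens, H7 among them, and a negative formal charge. The step drawn here, read from left to right, is a hydride shift from boron to carbon in the Lewis adduct of a borane and a carbonyl compound. The molecule on the left is the adduct of borane with an aldehyde, and the molecule on the right is a neutral alkoxyborane with no formal charge on any atom. In the product, C3 is a methylene carbon with two hydrogens, the former H7 one of them, and it links O9 to the carbon with the two methyl groups. O9 has single bonds to C3 and B7, and B7 bears two hydrogens. The new bond on the product side is H7-C3, and B7-H7 is gone: H7 passes from B7 to C3. C3-O9 drops to a single bond. Only the level of the energy changes: the geometries are those of B3LYP-D3(BJ)/def2-SVP; the comparison is of electronic energies in the gas phase; each reaction energy is taken between the reactant and the product, each at its lowest located minimum. This step's reaction energy is -39.8 kcal/mol at M06-2X/def2-TZVP and -37.4 kcal/mol at ωB97M-V/def2-TZVP; that is a shift of +2.4 kcal/mol. For this class (253 counted steps), the shift has a median of +2.2 kcal/mol, eight of ten from +1.8 kcal/mol to +2.6 kcal/mol; this step is among those counted and lies inside that span. On a further step of the class, the reaction energy at ωB97M-V/def2-TZVP is estimated as the one at M06-2X/def2-TZVP plus 2.2 kcal/mol, with a margin of 0.4 kcal/mol, that span's farthest reach from its median; what the margin covers is the shift's spread among the counted steps, not the error of either level. On this step: -39.8 kcal/mol plus 2.2 kcal/mol gives -37.6 kcal/mol, where ωB97M-V/def2-TZVP gives -37.4 kcal/mol; the difference, 0.2 kcal/mol, is inside the margin.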